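`CC(C)[C:4]#[N+:8][O-:6].C[C:9](C)=[CH2:1]`

Notes to self on this nitrile oxide and isobutene ring closure.

An isopropyl group on C4, two methyl groups on C9, nothing but hydrogens on C1: that is what the reacting atoms carry in `CC(C)[C:4]#[N+:8][O-:6].C[C:9](C)=[CH2:1]>>CC(C)[C:4]1=[N:8][O:6][CH2:1][C:9]1(C)C`.

Take the nitrile oxide. C4 has no hydrogen, and its two neighbours are the central carbon of the isopropyl group and N8, joined by a triple bond. N8 bears the formal plus charge and O6 the formal minus charge. O6 has N8 as its one neighbour.

Now the alkene. Its one double bond joins C9 to C1. C9 has two methyl groups and no hydrogen, while C1 is a methylene end with two hydrogens.

What has to happen? Read the product as a ring and walk round it: C4 is double-bonded to N8, N8 is bonded to O6, O6 to C1, C1 to C9, and C9 back to C4. That is a five-membered ring, drawn with no formal charges.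

So two bonds are new, and the orientation can be read straight from the drawing: the oxygen end of the nitrile oxide goes to the methylene end of the alkene, and the carbon end goes to the carbon with the two methyl groups. C4-C9 and O6-C1 form in the same step. At the saddle point the reacting atoms form a ring of five atoms.

Look at the neighbours in the product. C9 is bonded to four carbons: C4, C1 and its two methyl groups. C1 keeps its two hydrogens and stands between O6 and C9. C4 keeps the isopropyl group, which puts that group and the two methyl groups on neighbouring ring atoms. O6 now has two neighbours, N8 and C1.

No structure was relaxed in a solvent: each number there rests on single points at the gas-phase geometries and is set against the gas phase; energies are electronic, at B3LYP-D3(BJ)/def2-SVP, the barrier counted from the complex of the two partners; 0.5 kcal/mol or less counts as about the same.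

The calculation gives this step a barrier of 19.1 kcal/mol in the gas phase.

In the conductor-like model acetonitrile raises the barrier by 0.7 kcal/mol and toluene raises it by 0.3 kcal/mol: the second counts as about the same as in the gas phase.

In SMD acetonitrile raises the barrier by 0.9 kcal/mol and toluene raises it by 0.8 kcal/mol.

Which of the two continuum models is used, the conductor-like one or SMD, moves the barrier by no more than 0.5 kcal/mol for either solvent.

By charge is meant the IAO charge.

The labelled atoms are C4, N8 and O6 of the nitrile oxide and C9 and C1 of the alkene: C4-C9 and O6-C1 form, C4-N8 drops to a double bond, C9-C1 drops to a single bond, and N8-O6 is drawn single on both sides.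

Signs aside, the labelled atoms bear 0.29 e less charge at the transition state than at the reactant end of the path.

Take 100 steps computed alike whose labelled atoms bear over 0.10 e less charge, signs aside, at the transition state: acetonitrile in the conductor-like model lowers the barrier in 31 of them, leaves it about the same in 36 and raises it in 33; this step is among the 33 with the higher barrier; in SMD acetonitrile raises this step's barrier.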